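In `[BH3-:6][N@@H+:7](C)C[Si](C)(C)C` the nitrogen N7 bears a hydrogen, a methyl group, the boron B6 and a (trimethylsilyl)methyl group, and B6 carries three hydrogens. In `[BH3-][N@@H+](C)c1cccc(Cl)c1` the same nitrogen bears a 3-chlorophenyl group in that position, and nothing else is changed. The partner in both cases is carbon dioxide, `O=C=O`. For the (trimethylsilyl)methyl member the reaction is drawn as `C[Si](C)(C)C[N@H+:7](C)[BH3-:6].O=[C:9]=[O:2]>>C[Si](C)(C)C[N:7](C)[BH2:6].O=[CH:9][OH:2]`: H7-N7 and B6-H6 break, while H7-O2 and H6-C9 form. The varied group sits directly on N7, an atom that loses a bond, and N7 is bonded to B6, the atom that gives up H6.

The forecaster reasoned that the hydrogen passing from boron to carbon would carry the main electronic demand. It argued that the (trimethylsilyl)methyl group would push density through nitrogen into boron and make the hydrogens on boron more hydridic. The 3-chlorophenyl ring was expected to withdraw density from nitrogen and boron, and it would also compete with boron for the nitrogen lone pair in the product. The forecaster judged that a more acidic proton in the aryl member would not set the barrier. The forecaster concluded that the (trimethylsilyl)methyl member would have the lower barrier, and that the 3-chlorophenyl member would lie above it by a definite gap.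

Unless something else is named, barriers are counted from the separated molecules and given in electronic energy, in the gas phase, at ωB97M-V/def2-TZVP//B3LYP-D3(BJ)/def2-SVP. The blind forecast that the (trimethylsilyl)methyl member would have the lower barrier does not hold: the barrier in electronic energy above the separated molecules at ωB97M-V/def2-TZVP//B3LYP-D3(BJ)/def2-SVP in the gas phase for the (trimethylsilyl)methyl member, 25.1 kcal/mol, is higher than that for the 3-chlorophenyl member, 23.3 kcal/mol. On the size of the separation, the blind forecast of 2.5 kcal/mol for the gap by which the (trimethylsilyl)methyl member would lie below the other, both barriers taken in electronic energy above the separated molecules at ωB97M-V/def2-TZVP//B3LYP-D3(BJ)/def2-SVP in the gas phase, came out 4.3 kcal/mol too large. Set side by side, the barrier in electronic energy above the separated molecules at ωB97M-V/def2-TZVP//B3LYP-D3(BJ)/def2-SVP in the gas phase of the 3-chlorophenyl member lies 1.8 kcal/mol below that of the (trimethylsilyl)methyl member.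

The transition states come next. Bond orders are Wiberg bond orders in the IAO basis, at B3LYP-D3(BJ)/def2-SVP. The group stands on N7, and the next question concerns H7-N7 and its partner H7-O2. The two members are about the same in the mean share of their change in bond order that the four forming and breaking bonds have made, the share of its change in bond order that H7-O2 has made, the share of its change in bond order that H7-N7 has made and the synchronicity, all at the transition state. Within each member, H7-O2 and H7-N7 are about equally far along at the transition state of the (trimethylsilyl)methyl member, and H7-O2 and H7-N7 are about equally far along at the transition state of the 3-chlorophenyl member.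

B6 is bonded to N7, and the bond to ask about there is B6-H6. The share of its change in bond order that B6-H6 has made at the transition state of the 3-chlorophenyl member, 66%, is smaller than that at the transition state of the (trimethylsilyl)methyl member, 72%. Its relation to the nitrogen end differs in neither member: B6-H6 is further along than H7-N7 at the transition state of the (trimethylsilyl)methyl member, and at the transition state of the 3-chlorophenyl member, B6-H6 is further along than H7-N7.

The hydrogen H6 arrives at C9, and the bond to ask about there is H6-C9. The share of its change in bond order that H6-C9 has made at the transition state of the (trimethylsilyl)methyl member, 72%, is larger than that at the transition state of the 3-chlorophenyl member, 66%. Against the bond that H6 leaves, at the transition state of the (trimethylsilyl)methyl member, H6-C9 and B6-H6 are about equally far along, and at the transition state of the 3-chlorophenyl member, B6-H6 and H6-C9 are about equally far along.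

For the end of the step, the reaction energy in electronic energy between the separate, relaxed molecules of the two sides at ωB97M-V/def2-TZVP//B3LYP-D3(BJ)/def2-SVP in the gas phase for the (trimethylsilyl)methyl member, 3.4 kcal/mol, is higher than that for the 3-chlorophenyl member, -2.0 kcal/mol. For the level of the geometries themselves, the barrier in electronic energy above the separated molecules at B3LYP-D3(BJ)/def2-SVP in the gas phase for the 3-chlorophenyl member, 15.3 kcal/mol, is lower than that for the (trimethylsilyl)methyl member, 16.6 kcal/mol.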